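Student: How high is the barrier for splitting formaldehyde out of this cyclopropane aldehyde, and what does the transition state look like?

Tutor: Let me start with what a forecaster thought who had only the structures to go on. The starting molecule is `N#C[C@@H]1C[C@@H]1C=O`, and with labels the whole step is `N#C[C@@H]1[CH2:7][C@@H:6]1[CH:2]=O>>N#CC1[CH:7]=[CH:6]1.O=[CH2:2]`. The formyl carbon C2 hangs on the ring carbon C6, and the neighbouring ring carbon C7 carries H7. In the drawn change C2-C6 breaks, C7-H7 breaks, and C2-H7 forms. C2 leaves with its oxygen as `[CH2:2]=O`, and the ring that remains is `N#CC1[CH:7]=[CH:6]1`. The four reacting atoms C7, C6, C2 and H7 close a ring of four atoms at the transition state.

The forecaster pictured a tight four-membered array with the hydrogen bridging two carbons. It reasoned that such a shift should be costly, since the carbonyl carbon would have to rehybridise while the hydrogen crosses. The forecaster held that the cyano group would offer no help, because it stands on the third ring carbon and would not conjugate with the new double bond. The forecaster thought that C2 would find no stabilisation of its own either. The forecaster argued that the unsaturated three-membered ring should be much higher in energy than the saturated one. From all this it expected a barrier of the kind that belongs to thermally disfavoured four-centre eliminations.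

On the look of the transition state, the forecaster reasoned that the cost of the product ring would develop only as the new double bond takes shape. It therefore expected a late transition state. The hydrogen transfer should then be advanced. The forecaster guessed a fairly short contact from the hydrogen to the formyl carbon, and it guessed a clearly stretched bond from the hydrogen to the ring carbon.

Now to what the calculation gives, geometry before energy. At the start the calculation has C7-H7 measuring 1.09 Å at the reactant end of the path and C2-C6 measuring 1.49 Å. The saddle point shows C2-H7 at 1.33 Å and C7-H7 at 1.40 Å and C2-C6 at 2.10 Å at the transition state. The hydrogen sits between its two carbons, and C2-H7 at the transition state, 1.33 Å, is shorter than C7-H7, 1.40 Å. The vibration that carries the molecule over the top has a single imaginary frequency of 1263i cm-1. Within that motion, C7-H7 makes up 57% of the stretching of the three forming and breaking bonds in the imaginary mode, and C2-H7 makes up 40% of the stretching of the three forming and breaking bonds in the imaginary mode.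

How far have the bonds changed? A word on the measure: bond orders are Wiberg bond orders in the IAO basis and charges are IAO charges, at B3LYP-D3(BJ)/def2-SVP. The calculation finds C2-H7 with a bond order of 0.47 at the transition state, and the bond order of C7-H7 at the transition state, 0.38, and that of C2-C6, 0.40, are about the same. The ring bond between the two carbons appears as C6-C7 with a bond order of 1.23 at the transition state. As an overall measure, on average the three forming and breaking bonds stand at 57% of their change in bond order. The calculation also gives a synchronicity of 0.95 at the transition state, and along the path the bonds change in one stage.

Then the energy, which is what you asked about. For the convention, the level is ωB97M-V/def2-TZVP//B3LYP-D3(BJ)/def2-SVP in the gas phase and the energies are given in electronic energy, unless something else is named; a barrier is counted from the minimum at the reactant end of the path. The calculation gives a 99.7 kcal/mol barrier in electronic energy above the minimum at the reactant end of the path at ωB97M-V/def2-TZVP//B3LYP-D3(BJ)/def2-SVP in the gas phase. For the whole step it gives a reaction energy of 52.5 kcal/mol in electronic energy between the minima at the two ends of the path at ωB97M-V/def2-TZVP//B3LYP-D3(BJ)/def2-SVP in the gas phase.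

That leaves the guesses, one at a time. On the height of the climb, the blind forecast of 78.0 kcal/mol for the barrier in electronic energy above the minimum at the reactant end of the path at ωB97M-V/def2-TZVP//B3LYP-D3(BJ)/def2-SVP in the gas phase came out 21.7 kcal/mol too low. On where the transition state stands along the way, the blind forecast that the transition state would be late does not hold: this is a central transition state. On the new bond to hydrogen, the blind forecast of 1.35 Å for C2-H7 at the transition state came out 0.02 Å too long, which counts as a hit. On the old bond to hydrogen, the forecast of 1.50 Å for C7-H7 came out 0.10 Å too long, which counts as a hit.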